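In `CC(C)C[C:1]#[N+:7][N-:8][C:2](C)=[O:3]>>CC(C)C[c:1]1[o:3][c:2](C)[n:8][n:7]1`, the carbon C1 at one end of the reacting chain carries an isobutyl group through its methylene end, and the carbonyl carbon C2 at the other end carries a methyl group. Two nitrogens stand between them. N7 is bonded to C1 by a triple bond and bears the formal positive charge; N8 bears the formal negative charge and is bonded to N7 and to C2. The carbonyl oxygen O3 is double-bonded to C2 and has no other partner. The reactant is a single open-chain molecule with no net charge, and nothing joins it or leaves it in this step. The new bond C1-O3 forms, and no bond breaks. C2-O3 drops to a single bond, N8-C2 rises to a double bond, and C1-N7, drawn triple in the reactant, becomes a ring bond. C1, with two neighbours in the reactant, now has three: N7, O3 and the isobutyl carbon. The product is a five-membered ring of two carbons, two nitrogens and one oxygen, with no formal charge on any atom.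

The numbers of 30 reactions of our own computing, each, as drawn, a ring closure of an N-acyl nitrile imine to a 1,3,4-oxadiazole, stand together on a card (a summary in numbers, counted over reactions of one class) of this reaction's class; these reactions all start from a nitrile imine whose nitrile carbon bears a carbon group and whose end nitrogen bears an acyl group, an alkoxycarbonyl group or a carbonyl group with a group bound through sulfur. At ωB97M-V/def2-TZVP//B3LYP-D3(BJ)/def2-SVP in the gas phase, all energies are electronic; a barrier counts from the minimum at the reactant end of the path. From 4.3 kcal/mol to 5.7 kcal/mol run the middle eight tenths of the card's barriers; the median of all is 4.9 kcal/mol. On its own members, one left out at a time, the card's estimate errs by 0.6 kcal/mol on the mean and stays within two kcal/mol for 93% of them. The estimate for this reaction is 4.9 kcal/mol: the median of the members beside it. The calculation on this reaction itself puts the barrier at 5.2 kcal/mol. Among the card's barriers this one lies inside the span that holds eight of ten. The estimate came out 0.3 kcal/mol too low, a miss smaller than the card's mean error of 0.6 kcal/mol. At the saddle point, the card has C1-O3 between 2.26 Å and 2.33 Å in eight of ten reactions and estimates 2.32 Å; calculated: 2.33 Å.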